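`CO[C:8]([O:2][C@@H:1](c1ccc(Br)cc1)[CH:7]=[CH2:4])=[CH2:9]`

C9-C4 or O2-C1: which has to be made, and which has to be broken? Read it off the step as drawn, `CO[C:8]([O:2][C@@H:1](c1ccc(Br)cc1)[CH:7]=[CH2:4])=[CH2:9]>>CO[C:8](=[O:2])[CH2:9][CH2:4]/[CH:7]=[CH:1]\c1ccc(Br)cc1`. The step drawn here, read from left to right, is a Claisen-type [3,3]-sigmatropic rearrangement of an allyl vinyl or allyl aryl ether, sulfide or amine.

You can see that C9-C4 is the new bond, joining two carbons that share no bond in the reactant, and that O2-C1 breaks. So what are these atoms in the reactant? It is an open-chain ether, with the oxygen O2 linking two carbon fragments. On one side stands C1, a stereocentre that carries one hydrogen, a para-bromophenyl group and the vinyl group made up of C7 and C4. On the other side stands C8, which carries a methoxy group besides O2 and has a double bond to the methylene end C9. Now trace the chain for yourself: C9, C8, O2, C1, C7, C4. That makes six atoms, with a double bond at each end and O2-C1 in the middle. Which carbons meet? The two methylene ends, C9 and C4. And the bonds in between? C8-O2 rises to a double bond, and C1-C7 rises to a double bond. C9-C8 drops to a single bond, and C7-C4 drops to a single bond. At the saddle point the reacting atoms form a ring of six atoms, in the shape of a chair.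

What is new in the product? It is a methyl ester: C8 now bears the carbonyl oxygen O2 beside the methoxy group, and C1 is an alkene carbon bearing its hydrogen and the aryl ring, drawn cis to C4 across the new double bond.

Barriers from the reactant at its lowest located minimum, in electronic energy, in the gas phase, on geometries optimised at B3LYP-D3(BJ)/def2-SVP. 19.8 kcal/mol at B3LYP-D3(BJ)/def2-SVP, 26.4 kcal/mol at ωB97M-V/def2-TZVP: this step's barrier moves by +6.6 kcal/mol between the two. Among the 2,091 steps of its class computed alike the median move is +6.1 kcal/mol; between +4.8 kcal/mol and +7.6 kcal/mol lie eight of ten: this step lies inside that span. The barrier at B3LYP-D3(BJ)/def2-SVP with the class's median added came within 1.5 kcal/mol of the barrier at ωB97M-V/def2-TZVP in eight of ten or more of these steps: allow for as much on a next step of the class. For this step too the sum came within the allowance: 25.9 kcal/mol, 0.5 kcal/mol from its barrier at ωB97M-V/def2-TZVP.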